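The forecaster's first thought on seeing the structures was a ring closure between a four-atom chain and a two-atom partner. I follow that thought before I touch any number.

What do I have? Partner A is `[O:8]=[C:4]=[CH:9][C:6](=[O:3])Br`, which bears O3, C4, C6, O8 and C9, and partner B is `[CH2:7]=[O:5]`, which bears O5 and C7. The chain in partner A runs O3, C6, C9, C4. Two bonds are new as drawn: C4-O5 forms, and O3-C7 forms. The product `O=C1C=C(Br)OCO1` is a six-membered ring. I commit to that bookkeeping and move on.

Now the forecaster's reasoning. The forecaster judged C4 to be the most electrophilic site of the chain. It reasoned that the bromine on C6 would pull further electron density away and leave C4 poorer still. The forecaster pictured a lone pair on O5 attacking C4, so it expected C4-O5 to be the shorter of the two contacts at the saddle point. It thought that O3 would swing toward C7 only as that carbon became electrophilic, so O3-C7 should remain the longer contact. The forecaster argued that lone-pair interactions of this kind would ask for little distortion, and it expected the barrier to be low for that reason. It reasoned also that the two-atom partner is small and that the bromine should make the chain more reactive. The forecaster concluded that a ring only partly closed should mean an early transition state.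

That is the forecast. Now I go through the calculation, item by item.

Geometry comes before energy. I start at the ketene carbon. The optimised saddle point has C4-O5 measuring 1.93 Å at the transition state. For scale, the finished ring has C4-O5 measuring 1.39 Å at the product end of the path. The blind forecast of 1.78 Å for C4-O5 at the transition state is 0.15 Å shorter than the calculated value and counts as a hit.

Next, the other contact. Here I find O3-C7 measuring 2.15 Å, against O3-C7 measuring 1.43 Å at the product end of the path. On this distance, the blind forecast of 2.35 Å for O3-C7 at the transition state is 0.20 Å longer than the calculated value.

How far have the bonds come? I need a convention for that: the bond orders are of Wiberg's kind, in the IAO basis and the charges are IAO charges, at B3LYP-D3(BJ)/def2-SVP. With it, C4-O5 has made 31% of its change in bond order at the transition state, and O3-C7 has made 20% of its change in bond order. The pair in one figure: the two forming bonds have made 26% of their change in bond order on average. I also check the bonds of the chain. The computed structure shows a bond order of 1.26 for C6-C9 and a bond order of 1.40 for C9-C4. Where does that put the saddle point on the path? The blind forecast that the transition state would be early holds: this is an early transition state.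

A word on electron flow between the two molecules. In the calculation, partner A has taken up 0.12 e of charge at the transition state. The frontier orbitals I note beside it: the gap from the HOMO of partner A to the LUMO of partner B at B3LYP-D3(BJ)/def2-SVP, 6.6 eV, is larger than the gap from the HOMO of partner B to the LUMO of partner A at B3LYP-D3(BJ)/def2-SVP, 4.8 eV.

Only the energy is left. I fix the convention once: barriers are counted from the separated molecules; unless something else is named they are given in electronic energy with zero-point energy, in the gas phase, at ωB97M-V/def2-TZVP//B3LYP-D3(BJ)/def2-SVP. What lies on the far side of the path? The ring closure comes with a -18.3 kcal/mol reaction energy in electronic energy with zero-point energy between the separate, relaxed molecules of the two sides at ωB97M-V/def2-TZVP//B3LYP-D3(BJ)/def2-SVP in the gas phase. And the climb itself? The calculation gives a barrier of 8.1 kcal/mol in electronic energy with zero-point energy above the separated molecules at ωB97M-V/def2-TZVP//B3LYP-D3(BJ)/def2-SVP in the gas phase. As for the height, the blind forecast of 8.0 kcal/mol for the barrier in electronic energy with zero-point energy above the separated molecules at ωB97M-V/def2-TZVP//B3LYP-D3(BJ)/def2-SVP in the gas phase lies 0.1 kcal/mol under the calculated value and counts as a hit.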